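`C[Se@@:5]([CH2:1][C:7](Cl)=[CH2:8])=[O:4]`

The reacting atoms form a ring of five: Se5, O4, C8, C7 and C1. I write the step down as drawn: `C[Se@@:5]([CH2:1][C:7](Cl)=[CH2:8])=[O:4]>>C[Se:5][O:4][CH2:8][C:7](Cl)=[CH2:1]`. As drawn, from left to right, this step is a [2,3]-sigmatropic rearrangement of an allylic sulfoxide or selenoxide (the Mislow-Evans type). Now I read the drawing, atom by atom. On the left, Se5 carries a methyl group, the oxygen O4 and the carbon C1. C1 is a methylene carbon joined to C7. C7 bears the chlorine and is double-bonded to the methylene end C8. On the right, Se5 holds the methyl group and O4, and nothing else. O4 now stands on C8. C7 still bears the chlorine, and C1 is the methylene end of the double bond. The chain C1, C7, C8 stays intact on both sides. The double bond moves along it. O4 stays on Se5 on both sides, so the new link runs from O4 to C8. The old link from Se5 to C1 is gone on the right. That gives me the bond changes. C8-O4 forms. C1-Se5 breaks. C8-C7 drops to a single bond. C7-C1 rises to a double bond. Se5-O4 drops to a single bond.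

I have my bonds. Now I need my terms. Unless the sentence names something else, read every energy as electronic energy at B3LYP-D3(BJ)/def2-SVP in the gas phase and every barrier as measured from the minimum at the reactant end of the path. The charges are IAO charges and the bond orders are of Wiberg's kind, in the IAO basis.

What is open is a matter of place and height. Where does the transition state lie? The transition state is reached at 49% of the stretch of the path in which the bonds change. The atoms to read there are C8 and O4 on one side, C1 and Se5 on the other. Once 49% of the stretch of the path in which the bonds change lies behind, the electronic energy at B3LYP-D3(BJ)/def2-SVP in the gas phase has come to 9.5 kcal/mol above the minimum at the reactant end of the path; C8-O4 measures 2.10 Å (bond order 0.34), C1-Se5 measures 2.49 Å (0.42).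

How high is the barrier? The calculation gives a barrier of 9.5 kcal/mol at B3LYP-D3(BJ)/def2-SVP in the gas phase, in electronic energy, above the minimum at the reactant end of the path. The second level I have for the same climb gives a barrier of 17.7 kcal/mol at ωB97M-V/def2-TZVP//B3LYP-D3(BJ)/def2-SVP in the gas phase, in electronic energy, above the minimum at the reactant end of the path.

How far have the bond changes come at that saddle point? Judged by how far the bond changes have come at the transition state, 40% on average (under 40% early, over 60% late), the transition state is central; the per cent of the stretch says where it lies on the way, which is another measure. I commit to that and walk on. The path runs in one stage.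

Next I stay with the same two pairs of atoms, C8 with O4 and C1 with Se5. Once 98% of the stretch of the path in which the bonds change lies behind, the electronic energy at B3LYP-D3(BJ)/def2-SVP in the gas phase has come to 9.1 kcal/mol below the minimum at the reactant end of the path; C8-O4 measures 1.45 Å (bond order 0.92), C1-Se5 measures 2.96 Å (0.04).

The path goes on beyond the point at 98% of that stretch: the energy there is still 9.5 kcal/mol above the minimum at the product end of the path. The step has a -18.6 kcal/mol reaction energy at B3LYP-D3(BJ)/def2-SVP in the gas phase, in electronic energy, between the minima at the two ends of the path.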